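Look at what sits on and next to the reacting atoms in this reaction as drawn: `C/[N:5]=[N+:1](\C)[N-:7]C(=O)C(F)(F)F.C/[CH:2]=[CH:6]\C>>C[N:5]1[N:1](C)[N:7](C(=O)C(F)(F)F)[C@H:6](C)[C@@H:2]1C`. As drawn, from left to right, this step is a 1,3-dipolar cycloaddition of an azimine to an alkene.

What do you see on the left? The azimine is an open chain of three nitrogens: N5, N1 and N7. N5 carries a methyl group and is drawn double-bonded to N1. N1 carries a methyl group of its own and the formal positive charge. N7 carries the formal negative charge and a trifluoroacetyl group, whose carbonyl carbon is bonded directly to N7 and bears a trifluoromethyl group. And its partner? The alkene has a double bond between C2 and C6; each of these carbons holds one hydrogen and one methyl group, and the two methyl groups are drawn cis.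

Now the right side: what is the product? It is one neutral molecule, a saturated ring of five atoms, with three nitrogens in a row and two carbons, and no atom in it bears a formal charge. C2 and C6 are both drawn as stereocentres. Which bonds are new? N5-C2 forms at one end of the nitrogen chain, and N7-C6 forms at the other. And what is gone? The two double bonds: N5-N1 drops to a single bond, and C2-C6 drops to a single bond.

Each reaction energy is taken between the separate, relaxed molecules of the two sides; both levels are run on one set of geometries, from B3LYP-D3(BJ)/def2-SVP; electronic energies in the gas phase are used throughout. From B3LYP-D3(BJ)/def2-SVP to ωB97M-V/def2-TZVP this step's reaction energy goes from -43.4 kcal/mol to -43.9 kcal/mol, a shift of -0.5 kcal/mol. Over 232 counted steps of this class, the median shift is -1.5 kcal/mol and eight of ten fall between -2.9 kcal/mol and -0.2 kcal/mol; among those counted, this step lies inside that span. On a further step of the class, take 1.5 kcal/mol off its reaction energy at B3LYP-D3(BJ)/def2-SVP to estimate the one at ωB97M-V/def2-TZVP, usually to within 1.4 kcal/mol, as far as that span reaches from the median; that margin is on the change of level alone. Applied to this step, the rule turns -43.4 kcal/mol into -44.9 kcal/mol (less 1.5 kcal/mol), where ωB97M-V/def2-TZVP gives -43.9 kcal/mol, a gap of 1.0 kcal/mol, inside the margin.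

How often such an estimate holds was counted on some computed cases of the class; for further cases it may hold less often.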